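`CC[C:7]#[N+:1][N-:5]C.c1coc([C:6]#[N:3])n1`

One group changes and nothing else: the group on C6 is oxazol-2-yl in one member and propyl in the other. Here is the oxazol-2-yl reaction, `CC[C:7]#[N+:1][N-:5]C.c1coc([C:6]#[N:3])n1>>CC[c:7]1[n:1][n:5](C)[c:6](-c2ncco2)[n:3]1`. Here is the propyl reaction, `CC[C:7]#[N+:1][N-:5]C.CCC[C:6]#[N:3]>>CCC[c:6]1[n:5](C)[n:1][c:7](CC)[n:3]1`. Both start from the same molecule, `CC[C:7]#[N+:1][N-:5]C`. Its partner is `[N:3]#[C:6]c1ncco1` or `CCC[C:6]#[N:3]`. I read the labels. C6 is the cyano carbon and N3 is the cyano nitrogen. N5-C6 forms, and C7-N3 forms. Those two new bonds close a five-membered ring in the product. So the changed group sits directly on a reacting atom, one that gains a bond.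

What does this swap do to the barrier? Which new bond answers to it at the transition state? Where does each step end? I take these in turn.

I fix my convention for energies: barriers are counted from the separated molecules; unless something else is named they are given in electronic energy, in the gas phase, at ωB97M-V/def2-TZVP//B3LYP-D3(BJ)/def2-SVP. Now the barrier. From the oxazol-2-yl member to the propyl member the barrier in electronic energy above the separated molecules at ωB97M-V/def2-TZVP//B3LYP-D3(BJ)/def2-SVP in the gas phase goes up by 4.0 kcal/mol, from 2.8 kcal/mol to 6.8 kcal/mol.

I note that and move to the transition states. I will use bond orders and charges there, and charges are IAO charges and bond orders are Wiberg bond orders in the IAO basis, at B3LYP-D3(BJ)/def2-SVP. The group sits on C6. The bond to ask about now is N5-C6. I keep C7 in view as well, the carbon of the other new bond. The two members are about the same in the share of its change in bond order that N5-C6 has made and the charge on C7, all at the transition state.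

That leaves C7-N3, at the opposite end of the cyano group. How far has it come? The share of its change in bond order that C7-N3 has made at the transition state of the propyl member, 19%, is larger than that at the transition state of the oxazol-2-yl member, 13%. Within the propyl member, how do the two new bonds stand against each other? At the transition state of the propyl member, C7-N3 and N5-C6 are about equally far along. Where do the saddle points sit on the path? The transition state is early in both members.

Now the end of the path. Where does each step land? The reaction energy in electronic energy between the separate, relaxed molecules of the two sides at ωB97M-V/def2-TZVP//B3LYP-D3(BJ)/def2-SVP in the gas phase for the oxazol-2-yl member, -94.6 kcal/mol, is lower than that for the propyl member, -86.1 kcal/mol.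

Back to the transition states. I go through the charges one atom at a time. C6 carries the changed group. The charge on C6 at the transition state of the propyl member, 0.15 e, is more positive than that at the transition state of the oxazol-2-yl member, 0.11 e. N3 is bonded to C6 in the cyano group. The charge on N3 at the transition state of the oxazol-2-yl member, -0.28 e, is more positive than that at the transition state of the propyl member, -0.31 e. N5 is the atom that bonds to C6. The charge on N5 at the transition state of the oxazol-2-yl member, -0.24 e, is more positive than that at the transition state of the propyl member, -0.28 e.

Does the charge on N5 at the transition state go along with the barrier here?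

In this pair the lower barrier in electronic energy above the separated molecules at ωB97M-V/def2-TZVP//B3LYP-D3(BJ)/def2-SVP in the gas phase goes with the less negative charge on N5 at the transition state.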